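`O=c1o[cH:5][c:8](-c2ccccc2)[cH:4][cH:3]1.FC(F)[C:1]#[CH:9]>>O=C1O[C@@H:5]2[C:8](c3ccccc3)=[CH:4][C@H:3]1[CH:9]=[C:1]2C(F)F`

`O=c1o[cH:5][c:8](C(F)(F)F)[cH:4][cH:3]1.FC(F)[C:1]#[CH:9]>>O=C1O[C@H:5]2[C:8](C(F)(F)F)=[CH:4][C@@H:3]1[CH:9]=[C:1]2C(F)F`

The two reactions drawn here belong to one class: read from left to right, each is a Diels-Alder reaction of a 2-pyrone with an alkyne.

Single change between the two structures: the group on C8 of the pyrone, a phenyl ring in the phenyl member and a trifluoromethyl group in the trifluoromethyl member. Everything else in the two drawings is identical, apart from the handedness drawn for the products, which is arbitrary, as each reaction gives both enantiomers. The pyrone is a six-membered ring holding one oxygen atom, with a carbonyl carbon beside that oxygen. Going round from the carbonyl carbon: C3, C4, C8, C5, then the ring oxygen. Drawn with localised bonds, it has double bonds at C3-C4 and C8-C5. The other molecule in both members is a terminal alkyne: C9 carries a hydrogen, C1 carries a difluoromethyl group, and C9-C1 is the triple bond.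

Two bonds form, C3-C9 and C5-C1, and no bond breaks. In the same step C3-C4 and C8-C5 each drop to a single bond, C4-C8 rises to a double bond, and C9-C1 ends as a double bond.

The changed group stands on C8. C8 is in neither new bond, but it is directly bonded to C5, which is in one of them.

Each product is a bridged lactone. C3 and C5 are the bridgeheads, joined through C4-C8, through C9-C1, and through the carbonyl carbon and ring oxygen. The varied group ends on the alkene carbon C8, the difluoromethyl group on the alkene carbon C1.

The geometries come from B3LYP-D3(BJ)/def2-SVP for both levels; the two barriers have the same kind of zero: the separated molecules; at 1.0 kcal/mol or less a gap counts as too close to call; the numbers compared are electronic energies in the gas phase.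

For the phenyl member the barrier at B3LYP-D3(BJ)/def2-SVP is 13.9 kcal/mol, for the trifluoromethyl member it is 15.6 kcal/mol: the two lie 1.7 kcal/mol apart, and the phenyl member has the lower barrier.

At B3LYP-D3(BJ)/def2-TZVP one finds a barrier of 17.8 kcal/mol for the phenyl member and of 20.5 kcal/mol for the trifluoromethyl member; the phenyl member's is the lower by 2.7 kcal/mol.

Set against B3LYP-D3(BJ)/def2-SVP, B3LYP-D3(BJ)/def2-TZVP moves the phenyl member's barrier by +3.9 kcal/mol and the trifluoromethyl member's by +4.9 kcal/mol; the trifluoromethyl member's barrier less the phenyl member's makes a gap of +1.7 kcal/mol before the change and of +2.7 kcal/mol after, a move of 1.0 kcal/mol.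

With 533 pairs of 315 reactions of this class counted, barriers move by 3.7 kcal/mol in the median, gaps by 0.5 kcal/mol, each taken without its sign; in eight of ten pairs the gap moves by 1.0 kcal/mol at most; of the 344 pairs whose gap is called at B3LYP-D3(BJ)/def2-SVP, the order at B3LYP-D3(BJ)/def2-TZVP is the same in 296, the reverse in none and too close to call in 48; the count takes in this pair too.

For a further pair of this class, take the gap at B3LYP-D3(BJ)/def2-SVP as the estimate of the gap at B3LYP-D3(BJ)/def2-TZVP, usually to within 1.0 kcal/mol; a barrier by itself moves by 3.7 kcal/mol in the median, at least twice as far as a gap (0.5 kcal/mol); these numbers leave aside how near either level comes to the truth.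

Here the gap moves by 1.0 kcal/mol, which is within the allowance of 1.0 kcal/mol; the pair's order holds: the phenyl member has the lower barrier at B3LYP-D3(BJ)/def2-SVP and at B3LYP-D3(BJ)/def2-TZVP.

How often such an estimate holds was counted on some computed cases of the class; for further cases it may hold less often.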